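Look first at what all four paths share. You start from the same two molecules, the diene `CC1=CCC=C1` and the alkene `C=C(Cl)C=O`. Here are both with their labels: `C[C:9]1=[CH:7]C[CH:1]=[CH:5]1` and `O=C[C:4](Cl)=[CH2:6]`. The methyl group stands on C9, and the diene's two ends are C7 and C1. On the alkene, C4 carries the chlorine and the aldehyde group, and C6 is the methylene end. On every path two new bonds form. C7-C9, C5-C1 and C4-C6 each drop to a single bond, and C9-C5 rises to a double bond. At every transition state the reacting atoms form a ring of six atoms, and the aldehyde's carbonyl group is s-cis to the reacting C4-C6 double bond.

So where is the fork? It lies in which end of the alkene meets which end of the diene. One pairing makes the new bonds C7-C4 and C1-C6: these are the meta paths, as in `C[C:9]1=[CH:7]C[CH:1]=[CH:5]1.O=C[C:4](Cl)=[CH2:6]>>C[C:9]1=[CH:5][C@@H:1]2C[C@H:7]1[C@:4](Cl)(C=O)[CH2:6]2`. The other makes C7-C6 and C1-C4: these are the para paths, as in `C[C:9]1=[CH:7]C[CH:1]=[CH:5]1.O=C[C:4](Cl)=[CH2:6]>>C[C:9]1=[CH:5][C@@H:1]2C[C@H:7]1[CH2:6][C@:4]2(Cl)C=O`. Each pairing then goes by two names, endo and exo, with the same new bonds and a different product. Endo meta leads to `CC1=C[C@@H]2C[C@H]1[C@](Cl)(C=O)C2`, endo para to `CC1=C[C@@H]2C[C@H]1C[C@]2(Cl)C=O`, exo meta to `CC1=C[C@H]2C[C@@H]1[C@](Cl)(C=O)C2` and exo para to `CC1=C[C@H]2C[C@@H]1C[C@]2(Cl)C=O`.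

That leaves you with questions. How far has each new bond come at each transition state? How high is each barrier? And where does the charge sit on the alkene?

Two conventions before we follow the paths. For the bonds, the charges are IAO charges and the bond orders are of Wiberg's kind, in the IAO basis, at B3LYP-D3(BJ)/def2-SVP. For the energies, unless something else is named, an energy here is an electronic energy at ωB97M-V/def2-TZVP on geometries from B3LYP-D3(BJ)/def2-SVP in the gas phase, and a barrier is counted from the separated molecules.

Start with endo meta. C7-C4 stands at 14% of its change in bond order at the transition state of the endo meta path, and C1-C6 stands at 51% of its change in bond order. In the calculation this path has a 10.2 kcal/mol barrier in electronic energy above the separated molecules at ωB97M-V/def2-TZVP//B3LYP-D3(BJ)/def2-SVP in the gas phase on the endo meta path.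

Stay with the meta pairing and take exo meta. C7-C4 stands at 17% of its change in bond order at the transition state of the exo meta path, and C1-C6 stands at 51% of its change in bond order. This path comes to a 10.3 kcal/mol barrier in electronic energy above the separated molecules at ωB97M-V/def2-TZVP//B3LYP-D3(BJ)/def2-SVP in the gas phase on the exo meta path.

Now switch to the para pairing, beginning with endo para. C7-C6 stands at 49% of its change in bond order at the transition state of the endo para path, and C1-C4 stands at 14% of its change in bond order. The computed path shows a 9.0 kcal/mol barrier in electronic energy above the separated molecules at ωB97M-V/def2-TZVP//B3LYP-D3(BJ)/def2-SVP in the gas phase on the endo para path.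

Exo para remains. C7-C6 stands at 50% of its change in bond order at the transition state of the exo para path, and C1-C4 stands at 15% of its change in bond order. Its transition state gives a 9.3 kcal/mol barrier in electronic energy above the separated molecules at ωB97M-V/def2-TZVP//B3LYP-D3(BJ)/def2-SVP in the gas phase on the exo para path.

What do you make of the para pair? Set the two side by side: the barrier in electronic energy above the separated molecules at ωB97M-V/def2-TZVP//B3LYP-D3(BJ)/def2-SVP in the gas phase of the endo para path and that of the exo para path lie 0.3 kcal/mol apart, which counts as about the same. The endo para path and the exo para path lie too close to name a winner.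

And the meta pair? The barrier in electronic energy above the separated molecules at ωB97M-V/def2-TZVP//B3LYP-D3(BJ)/def2-SVP in the gas phase on the exo meta path, 10.3 kcal/mol, and that on the endo meta path, 10.2 kcal/mol, are about the same. Across the two endo paths, going from the endo meta path to the endo para path lowers the barrier in electronic energy above the separated molecules at ωB97M-V/def2-TZVP//B3LYP-D3(BJ)/def2-SVP in the gas phase by 1.2 kcal/mol, from 10.2 kcal/mol to 9.0 kcal/mol.

Which new bond has come further on each path? At the transition state of the endo meta path, C7-C4 is less advanced than C1-C6, and C1-C6 is further along than C7-C4 at the transition state of the exo meta path. On the para side, C7-C6 is further along than C1-C4 at the transition state of the endo para path, and at the transition state of the exo para path, C7-C6 is further along than C1-C4.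

Where do the transition states stand along their paths? The transition state is early in all four paths.

What about the charge on the alkene's two reacting carbons? On endo meta the calculation has -0.24 e on C6 at the transition state of the endo meta path beside -0.10 e on C4. On endo para the optimised structure carries -0.23 e on C6 at the transition state of the endo para path beside -0.11 e on C4.

Finally, what about the products? In rising order of the reaction energy in electronic energy between the separate, relaxed molecules of the two sides at ωB97M-V/def2-TZVP//B3LYP-D3(BJ)/def2-SVP in the gas phase: the endo para path, -33.0 kcal/mol, and the exo para path, -32.8 kcal/mol, and the exo meta path, -32.7 kcal/mol, and the endo meta path, -32.5 kcal/mol, about the same.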